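The azide `Clc1cccc([N:9]=[N+:5]=[N-:6])c1` carries a benzene ring on N9, with a chlorine meta to that nitrogen on the ring. Along the chain N9, N5, N6, the central N5 bears the formal positive charge and the terminal N6 the formal negative charge, and N6 bears no substituent. The alkene `N#CC[CH:7]=[CH2:3]`, allyl cyanide, has a carbon-carbon double bond between C3 and C7. C3 is the terminal methylene end and bears two hydrogens. C7 bears one hydrogen and a methylene group, and that methylene carries the cyano group. The two molecules join at both ends of the azide chain. The N9-C3 bond forms between the aryl-bearing nitrogen and the methylene end, and in the same step the N6-C7 bond forms between the terminal nitrogen and the substituted alkene carbon. None of the drawn bonds breaks: N9-N5 drops to a single bond, and C3-C7 drops to a single bond. The product `N#CC[C@@H:7]1[N:6]=[N:5][N:9](c2cccc(Cl)c2)[CH2:3]1` holds a new ring of five atoms. Its formal charges are gone; C3 is now a ring methylene bonded to N9, and C7, drawn with a defined configuration, now bears N6 alongside its hydrogen and the cyano-bearing side chain.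

The numbers of 33 reactions of our own computing, each, as drawn, a 1,3-dipolar cycloaddition of an azide to an alkene, stand together on a card (a summary in numbers, counted over reactions of one class) of this reaction's class; these reactions all pair an azide with a monosubstituted alkene; for each the path counted is the one that bonds the substituted carbon of the alkene to the terminal nitrogen of the azide. The level is ωB97M-V/def2-TZVP//B3LYP-D3(BJ)/def2-SVP in the gas phase, the energies are electronic, and a barrier counts from the separated molecules. The card's median barrier is 18.4 kcal/mol, and eight of ten of its barriers lie between 16.0 kcal/mol and 23.8 kcal/mol. As an estimate for a member left out, the median of the others has a mean absolute error of 2.7 kcal/mol; for 45% of the members it lies within two kcal/mol. This reaction's own estimate, made without it, is 18.5 kcal/mol. The barrier that the calculation finds for this reaction is 18.3 kcal/mol. This barrier lies inside the span in which eight of ten of the card's barriers lie. Estimate and calculation lie 0.2 kcal/mol apart, the estimate too high; on the mean the card errs by 2.7 kcal/mol, so this miss is the smaller. At the saddle point, N9-C3 spans 2.03 Å to 2.17 Å over the card's middle eight tenths, is estimated at 2.11 Å and calculated at 2.13 Å; N6-C7 spans 2.13 Å to 2.25 Å over the card's middle eight tenths, is estimated at 2.20 Å and calculated at 2.13 Å. The estimate makes N6-C7 the longer of the two forming bonds; in the calculation they are equally long to within 0.03 Å.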